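Look at the two molecules with me before any energy comes in. The first is `[CH:9]#[N+:6][O-:4]`: a carbon that carries one hydrogen, then a nitrogen with a formal positive charge, then an oxygen with a formal negative charge, three atoms in a row. The second is `CC(=O)[C:1]1=[CH:7]CCCC1`, a six-membered carbon ring with one double bond in it. What sits on that double bond? C1 carries the acetyl group and no hydrogen. C7 carries one hydrogen and, on its other side, a methylene group of the ring.

Now read the product, `CC(=O)[C@@:1]12CCCC[C@@H:7]1[CH:9]=[N:6][O:4]2`. Which bonds are new? C9-C7 forms and O4-C1 forms, so the oxygen end goes to the carbon with the acetyl group and the carbon end goes to its neighbour. C7-C1 drops to a single bond, and the triple bond drawn between C9 and N6 is drawn double in the product. At the saddle point the reacting atoms C9, N6, O4, C1 and C7 form a ring of five atoms, and the carbonyl of the acetyl group is s-cis to the reacting C7-C1 double bond.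

The saddle point and the minima on both sides were optimised at B3LYP-D3(BJ)/def2-SVP, and each other level is a single point on those structures. That leaves two questions for you. How high is the barrier at each level? And by how much does each one differ from the value at the level of the geometry?

One convention before the energies: unless something else is named, an energy here is an electronic energy at B3LYP-D3(BJ)/def2-SVP in the gas phase, and a barrier is counted from the separated molecules.

Start at the level of the geometry, where the step has a 9.3 kcal/mol barrier in electronic energy above the separated molecules at B3LYP-D3(BJ)/def2-SVP in the gas phase. Next in the row of names, the calculation finds a 9.5 kcal/mol barrier in electronic energy above the separated molecules at PBE0-D3(BJ)/def2-SVP//B3LYP-D3(BJ)/def2-SVP in the gas phase. Then comes a 12.9 kcal/mol barrier in electronic energy above the separated molecules at M06-2X/6-31G(d)//B3LYP-D3(BJ)/def2-SVP in the gas phase. The remaining two levels share a functional and differ in basis set. One of them yields a 14.5 kcal/mol barrier in electronic energy above the separated molecules at ωB97X-D/6-311+G(d,p)//B3LYP-D3(BJ)/def2-SVP in the gas phase. The other has a 16.5 kcal/mol barrier in electronic energy above the separated molecules at ωB97X-D/def2-TZVP//B3LYP-D3(BJ)/def2-SVP in the gas phase.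

Now the shifts, in the same order. Going from B3LYP-D3(BJ)/def2-SVP to PBE0-D3(BJ)/def2-SVP//B3LYP-D3(BJ)/def2-SVP, in electronic energy in the gas phase, moves the barrier, counted from the separated molecules, by 0.1 kcal/mol, which counts as about the same. Going from B3LYP-D3(BJ)/def2-SVP to M06-2X/6-31G(d)//B3LYP-D3(BJ)/def2-SVP, in electronic energy in the gas phase, raises the barrier, counted from the separated molecules, by 3.6 kcal/mol. And the last pair? Going from B3LYP-D3(BJ)/def2-SVP to ωB97X-D/6-311+G(d,p)//B3LYP-D3(BJ)/def2-SVP, in electronic energy in the gas phase, raises the barrier, counted from the separated molecules, by 5.2 kcal/mol. Going from B3LYP-D3(BJ)/def2-SVP to ωB97X-D/def2-TZVP//B3LYP-D3(BJ)/def2-SVP, in electronic energy in the gas phase, raises the barrier, counted from the separated molecules, by 7.2 kcal/mol.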